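`COc1ccc(-[c:9]2[n:5][n:1][cH:10][n:8][n:6]2)cc1.[CH:4]#[CH:11]`

Two bonds have to be made, C9-C4 and C10-C11, and as drawn none has to be broken outright: `COc1ccc(-[c:9]2[n:5][n:1][cH:10][n:8][n:6]2)cc1.[CH:4]#[CH:11]>>COc1ccc([C@:9]23[N:5]=[N:1][C@H:10]([N:8]=[N:6]2)[CH:11]=[CH:4]3)cc1`. The ring of `COc1ccc(-[c:9]2[n:5][n:1][cH:10][n:8][n:6]2)cc1` has six atoms, four of them nitrogen. C9 bears the methoxyphenyl group and C10 a hydrogen, and two bridges run between these carbons, one through N5-N1 and one through N6-N8. Each of these two rises to a double bond in the product, while C9-N5, C9-N6, N1-C10 and N8-C10 each drop to a single bond. C4-C11 is drawn triple on the left and double on the right. As drawn, from left to right, this step is a Diels-Alder reaction of an azine with an alkyne.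

How high is the climb to the saddle point of this step? Unless something else is named, barriers are counted from the separated molecules and given in electronic energy, in the gas phase, at ωB97M-V/def2-TZVP//B3LYP-D3(BJ)/def2-SVP. For this step the calculation arrives at a barrier that comes to 17.9 kcal/mol in electronic energy above the separated molecules at ωB97M-V/def2-TZVP//B3LYP-D3(BJ)/def2-SVP in the gas phase.

From where else can the count start? The two partners also form a complex, a minimum at the reactant end of the path. The calculation also yields a barrier that comes to 21.4 kcal/mol in electronic energy above the complex of the two partners at ωB97M-V/def2-TZVP//B3LYP-D3(BJ)/def2-SVP in the gas phase.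

How far apart do the two zeros lie on the level of the geometry itself? Counted from the complex of the two partners the barrier in electronic energy at B3LYP-D3(BJ)/def2-SVP in the gas phase is 4.5 kcal/mol higher than counted from the separated molecules. Keep basis-set superposition in mind: with a double-zeta basis, partners that sit close use each other's basis functions, so the complex and the saddle point both come out a few kcal/mol too low relative to the separated molecules.

What do other levels give on the same structures? Side by side, the barrier in electronic energy above the separated molecules in the gas phase, always with the saddle point and the minima on both sides as optimised at B3LYP-D3(BJ)/def2-SVP, comes to 15.1 kcal/mol at B3LYP-D3(BJ)/def2-SVP, 20.3 kcal/mol at B3LYP/6-31G(d), 13.0 kcal/mol at B3LYP-D3(BJ)/6-31G(d) and 17.9 kcal/mol at ωB97M-V/def2-TZVP.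

How does each of the two new values compare with the level of the geometry? In the first comparison, from B3LYP-D3(BJ)/def2-SVP to B3LYP/6-31G(d)//B3LYP-D3(BJ)/def2-SVP the barrier, counted from the separated molecules, rises by 5.2 kcal/mol; both barriers are in electronic energy in the gas phase. In the second comparison, from B3LYP-D3(BJ)/def2-SVP to B3LYP-D3(BJ)/6-31G(d)//B3LYP-D3(BJ)/def2-SVP the barrier, counted from the separated molecules, falls by 2.1 kcal/mol; both barriers are in electronic energy in the gas phase.

What does a continuum of solvent do to the barrier? Two solvents, each in two continuum models, are the last variation. For the first solvent, at B3LYP-D3(BJ)/def2-SVP, in electronic energy, a conductor-like polarizable continuum model of acetonitrile in place of the gas phase moves the barrier, counted from the separated molecules, by 0.2 kcal/mol: the two values count as about the same. In its second model, at B3LYP-D3(BJ)/def2-SVP, in electronic energy, the SMD (solvation model based on density) continuum model of acetonitrile in place of the gas phase raises the barrier, counted from the separated molecules, by 1.7 kcal/mol. For the other solvent, at B3LYP-D3(BJ)/def2-SVP, in electronic energy, a conductor-like polarizable continuum model of toluene in place of the gas phase moves the barrier, counted from the separated molecules, by 0.3 kcal/mol: the two values count as about the same. In its second model, at B3LYP-D3(BJ)/def2-SVP, in electronic energy, the SMD (solvation model based on density) continuum model of toluene in place of the gas phase raises the barrier, counted from the separated molecules, by 2.6 kcal/mol.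

Where does the step lead? In `COc1ccc([C@:9]23[CH:4]=[CH:11][C@H:10]([N:1]=[N:5]2)[N:8]=[N:6]3)cc1`, three bridges of two atoms each join C9 and C10. The step has a reaction energy of -33.4 kcal/mol in electronic energy between the minima at the two ends of the path at ωB97M-V/def2-TZVP//B3LYP-D3(BJ)/def2-SVP in the gas phase. The path shows a reaction energy of -31.0 kcal/mol in electronic energy between the minima at the two ends of the path at B3LYP-D3(BJ)/def2-SVP in the gas phase.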